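On the ketene `O=[C:9]=[CH:5]Cl`, the terminal carbon C5 carries a chlorine and a hydrogen, and its neighbour C9 carries a doubly bonded oxygen. On the aldehyde `[O:3]=[CH:8]c1cccs1`, the carbonyl carbon C8 carries a hydrogen and the thiophene ring, attached next to the ring sulfur, and O3 is the carbonyl oxygen. Two bonds form, C5-C8 and C9-O3. C5-C9 drops to a single bond, and C8-O3 drops to a single bond. The product `O=C1O[C@@H](c2cccs2)[C@@H]1Cl` is a lactone with a ring of four atoms, and the chlorine and the thiophene ring stand on its two neighbouring carbons.

The discussion concerns one saddle point and the minima on both sides of it, all optimised at B3LYP-D3(BJ)/def2-SVP in gas phase. Each other level enters as a single point on those structures. The comparison speaks to this saddle point and to no other, and it names no level as right. How far does the barrier differ when the level of theory changes and the structures stay as they are? In which sense does each change act? What value does the reaction energy take at each level?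

As a convention for all that comes, the level is B3LYP-D3(BJ)/def2-SVP in the gas phase and the energies are given in electronic energy, unless something else is named; a barrier is counted from the separated molecules. Take the levels one at a time, beginning with the one that keeps the functional of the geometry's own level and differs in its basis set. In electronic energy in the gas phase, the change from B3LYP-D3(BJ)/def2-SVP to B3LYP-D3(BJ)/def2-TZVP//B3LYP-D3(BJ)/def2-SVP raises the barrier, counted from the separated molecules, by 2.5 kcal/mol. Then comes a level that keeps the basis set and differs in its functional. In electronic energy in the gas phase, the change from B3LYP-D3(BJ)/def2-SVP to PBE0-D3(BJ)/def2-SVP//B3LYP-D3(BJ)/def2-SVP lowers the barrier, counted from the separated molecules, by 1.7 kcal/mol. Two levels remain, and each departs from the geometry's own level in functional and basis set alike. For the first of these, in electronic energy in the gas phase, the change from B3LYP-D3(BJ)/def2-SVP to M06-2X/def2-TZVP//B3LYP-D3(BJ)/def2-SVP raises the barrier, counted from the separated molecules, by 6.7 kcal/mol. For the second, in electronic energy in the gas phase, the change from B3LYP-D3(BJ)/def2-SVP to ωB97M-V/def2-TZVP//B3LYP-D3(BJ)/def2-SVP raises the barrier, counted from the separated molecules, by 6.9 kcal/mol.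

The barriers themselves stand in the same order of levels. At the start stands a barrier in electronic energy above the separated molecules at B3LYP-D3(BJ)/def2-SVP in the gas phase that comes to 8.5 kcal/mol. Next stands a barrier in electronic energy above the separated molecules at B3LYP-D3(BJ)/def2-TZVP//B3LYP-D3(BJ)/def2-SVP in the gas phase that comes to 11.0 kcal/mol. Then comes a barrier in electronic energy above the separated molecules at PBE0-D3(BJ)/def2-SVP//B3LYP-D3(BJ)/def2-SVP in the gas phase that comes to 6.8 kcal/mol. After that, the calculation has a barrier in electronic energy above the separated molecules at M06-2X/def2-TZVP//B3LYP-D3(BJ)/def2-SVP in the gas phase that comes to 15.2 kcal/mol. The last of the five is a barrier in electronic energy above the separated molecules at ωB97M-V/def2-TZVP//B3LYP-D3(BJ)/def2-SVP in the gas phase that comes to 15.4 kcal/mol.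

The two ends of the step remain, the ketene and the aldehyde on one side and the lactone on the other. In the same order, the calculation starts from a reaction energy in electronic energy between the separate, relaxed molecules of the two sides at B3LYP-D3(BJ)/def2-SVP in the gas phase that comes to -31.4 kcal/mol. Next is a reaction energy in electronic energy between the separate, relaxed molecules of the two sides at B3LYP-D3(BJ)/def2-TZVP//B3LYP-D3(BJ)/def2-SVP in the gas phase that comes to -25.9 kcal/mol. Then comes a reaction energy in electronic energy between the separate, relaxed molecules of the two sides at PBE0-D3(BJ)/def2-SVP//B3LYP-D3(BJ)/def2-SVP in the gas phase that comes to -39.4 kcal/mol. After it stands a reaction energy in electronic energy between the separate, relaxed molecules of the two sides at M06-2X/def2-TZVP//B3LYP-D3(BJ)/def2-SVP in the gas phase that comes to -31.4 kcal/mol. The fifth value is a reaction energy in electronic energy between the separate, relaxed molecules of the two sides at ωB97M-V/def2-TZVP//B3LYP-D3(BJ)/def2-SVP in the gas phase that comes to -33.3 kcal/mol.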